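`Cl[C:2]#[N+:1][O-:3].FC(F)(F)[N:6]=[CH2:4]`

A chlorine atom sits on C2 of `Cl[C:2]#[N+:1][O-:3]`, and a trifluoromethyl group sits on N6 of `FC(F)(F)[N:6]=[CH2:4]`. Both C2 and N6 are reacting atoms, and each of these groups stands directly on one of them. The step as drawn is `Cl[C:2]#[N+:1][O-:3].FC(F)(F)[N:6]=[CH2:4]>>FC(F)(F)[N:6]1[C:2](Cl)=[N:1][O:3][CH2:4]1`. As drawn, from left to right, this step is a 1,3-dipolar cycloaddition of a nitrile oxide to an imine.

The nitrile oxide is an open chain of three reacting atoms. C2 carries the chlorine and is joined by a triple bond to N1, which bears a formal positive charge. N1 is joined by a single bond to O3, which bears a formal negative charge and carries no substituent. N1 stands between the two ends of this chain and takes up no new partner. The imine holds a double bond between N6 and C4. C4 is a methylene end with two hydrogens, and N6 has the trifluoromethyl group as its one substituent, a carbon with three fluorines one bond away from the reacting nitrogen.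

Two new bonds join the ends of the nitrile oxide to the ends of the imine: C2-N6 forms between the carbon end and the imine nitrogen, and O3-C4 forms between the oxygen end and the methylene end. In the same step, C2-N1 goes from the triple bond of the reactant to a double bond as drawn, and N6-C4 drops to a single bond. No atom leaves either molecule. New in the product is a ring of five atoms, closed by these two bonds and free of formal charges, in which C2 bears the chlorine, N6 the trifluoromethyl group, and C4 stands as a methylene between O3 and N6.

Gas phase, electronic energies, barriers from the separated molecules; the geometries come from B3LYP-D3(BJ)/def2-SVP. From M06-2X/def2-TZVP to ωB97M-V/def2-TZVP this step's barrier goes from 10.1 kcal/mol to 7.0 kcal/mol: by -3.1 kcal/mol. For that change the class's median is -2.6 kcal/mol over 50 steps computed alike; eight of ten lie between -3.4 kcal/mol and -1.6 kcal/mol; this step lies inside that span. The barrier at M06-2X/def2-TZVP with the class's median added came within 1.0 kcal/mol of the barrier at ωB97M-V/def2-TZVP in eight of ten or more of these steps: allow for as much on a next step of the class. For this step the sum is 7.5 kcal/mol and the barrier at ωB97M-V/def2-TZVP 7.0 kcal/mol: 0.5 kcal/mol apart, within the allowance; with nothing added the two barriers lie 3.1 kcal/mol apart; this step is one of the 50 steps counted.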